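A: In `CCC(=O)c1cccc[c:6]1[O:4][C:9](C)=[S:7]>>CCC(=O)c1cccc[c:6]1[S:7][C:9](C)=[O:4]`, two bonds are at stake: C6-S7 forms and C6-O4 breaks.

B: What happens at C9, which carries both heteroatoms in each drawing?

A: C9 stays bonded to O4 and S7 and keeps its methyl group. O4-C9 rises to a double bond, and C9-S7 drops to a single bond.

B: And the ring? Which atom of it changes partner?

A: C6, the ring carbon next to the one that bears the carbonyl group with its ethyl chain. That ketone stands unchanged on both sides of the arrow, and the ring stays a six-membered ring. As drawn, from left to right, this step is a 1,3 shift of an aryl group from oxygen to sulfur in O-aryl thiono compounds.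

B: Then the open questions. How high is the saddle point between the two structures? From where is that height counted? How far does the number move when the level changes on the same geometries? And where does the step end?

A: The height needs a convention. Unless the sentence names something else, read every energy as electronic energy at ωB97M-V/def2-TZVP on geometries from B3LYP-D3(BJ)/def2-SVP in the gas phase and every barrier as measured from the reactant at its lowest located minimum.

B: Then how high is it?

A: For this saddle point the calculation finds a barrier that comes to 40.7 kcal/mol above the reactant at its lowest located minimum, in electronic energy at ωB97M-V/def2-TZVP//B3LYP-D3(BJ)/def2-SVP in the gas phase.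

B: Does the same saddle point carry another number when the count starts elsewhere?

A: It does. The path that runs from the saddle point toward the reactant ends in a minimum of its own, and that end gives a barrier that comes to 40.1 kcal/mol above the minimum at the reactant end of the path, in electronic energy at ωB97M-V/def2-TZVP//B3LYP-D3(BJ)/def2-SVP in the gas phase.

B: Now keep the structures and change the level of theory. What does each level give?

A: One set of structures, the saddle point and the minima on both sides as optimised at B3LYP-D3(BJ)/def2-SVP, gives a barrier in electronic energy above the reactant at its lowest located minimum in the gas phase of 40.3 kcal/mol at B3LYP-D3(BJ)/def2-SVP, 37.7 kcal/mol at B3LYP-D3(BJ)/def2-TZVP, 40.2 kcal/mol at PBE0-D3(BJ)/def2-SVP, 41.5 kcal/mol at ωB97X-D/def2-TZVP and 40.7 kcal/mol at ωB97M-V/def2-TZVP.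

B: Against the level of the geometries themselves, how large is each shift?

A: There are three to go through. Going from B3LYP-D3(BJ)/def2-SVP to B3LYP-D3(BJ)/def2-TZVP//B3LYP-D3(BJ)/def2-SVP, in electronic energy in the gas phase, lowers the barrier, counted from the reactant at its lowest located minimum, by 2.6 kcal/mol.

B: The next one?

A: Going from B3LYP-D3(BJ)/def2-SVP to PBE0-D3(BJ)/def2-SVP//B3LYP-D3(BJ)/def2-SVP, in electronic energy in the gas phase, moves the barrier, counted from the reactant at its lowest located minimum, by 0.1 kcal/mol: the two values count as about the same.

B: And the third?

A: Going from B3LYP-D3(BJ)/def2-SVP to ωB97X-D/def2-TZVP//B3LYP-D3(BJ)/def2-SVP, in electronic energy in the gas phase, raises the barrier, counted from the reactant at its lowest located minimum, by 1.2 kcal/mol.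

B: And where does the step lead?

A: The step has a reaction energy of -9.6 kcal/mol between the minima at the two ends of the path, in electronic energy at ωB97M-V/def2-TZVP//B3LYP-D3(BJ)/def2-SVP in the gas phase.

B: The step also has a reaction energy of -8.2 kcal/mol between the minima at the two ends of the path, in electronic energy at B3LYP-D3(BJ)/def2-SVP in the gas phase.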